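The reactant `CCC/[CH:1]=[CH:5]\[O:4][CH2:3]/[CH:6]=[CH:9]/C` is an allyl vinyl ether. O4 joins the vinyl carbon C5 to the methylene carbon C3. On the vinyl side, C5 is doubly bonded to C1, and C1 carries a propyl chain. On the allyl side, C3 is attached to C6, which is doubly bonded to C9, and C9 carries a methyl group. In the product `CCC[C@@H:1]([C@H:9](C)[CH:6]=[CH2:3])[CH:5]=[O:4]`, C1 and C9 are joined and both are stereocentres, C5 and O4 make up an aldehyde group, and C3 is a terminal methylene end. Reading one structure against the other gives the changes. C1-C9 forms. O4-C3 breaks. C5-O4 rises to a double bond, and so does C3-C6. C1-C5 drops to a single bond, and so does C6-C9. At the saddle point the reacting atoms form a ring of six atoms in a boat shape. This saddle point and the minima on both sides of it were optimised at B3LYP-D3(BJ)/def2-SVP, and every other level enters as a single point on those structures.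

How high is the barrier at the level of the geometry, and what does each of the other levels give for it? As a convention, what follows is electronic energy at B3LYP-D3(BJ)/def2-SVP in the gas phase wherever nothing else is named, with each barrier counted from the reactant at its lowest located minimum. For this rearrangement the calculation finds a barrier in electronic energy above the reactant at its lowest located minimum at B3LYP-D3(BJ)/def2-SVP in the gas phase that comes to 29.8 kcal/mol. The second level with the same functional name yields a barrier in electronic energy above the reactant at its lowest located minimum at B3LYP/6-31G(d)//B3LYP-D3(BJ)/def2-SVP in the gas phase that comes to 31.7 kcal/mol. Next in order stands a barrier in electronic energy above the reactant at its lowest located minimum at PBE0-D3(BJ)/def2-SVP//B3LYP-D3(BJ)/def2-SVP in the gas phase that comes to 33.6 kcal/mol. The remaining level leads to a barrier in electronic energy above the reactant at its lowest located minimum at PBE0-D3(BJ)/def2-TZVP//B3LYP-D3(BJ)/def2-SVP in the gas phase that comes to 31.9 kcal/mol.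

What does the step release? The computed answer at the geometry's own level is a reaction energy in electronic energy between the separate, relaxed molecules of the two sides at B3LYP-D3(BJ)/def2-SVP in the gas phase that comes to -13.4 kcal/mol. The single points come in the same order, beginning with a reaction energy in electronic energy between the separate, relaxed molecules of the two sides at B3LYP/6-31G(d)//B3LYP-D3(BJ)/def2-SVP in the gas phase that comes to -11.7 kcal/mol. Then there is a reaction energy in electronic energy between the separate, relaxed molecules of the two sides at PBE0-D3(BJ)/def2-SVP//B3LYP-D3(BJ)/def2-SVP in the gas phase that comes to -14.1 kcal/mol. The series closes with a reaction energy in electronic energy between the separate, relaxed molecules of the two sides at PBE0-D3(BJ)/def2-TZVP//B3LYP-D3(BJ)/def2-SVP in the gas phase that comes to -13.9 kcal/mol.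

How does each barrier stand against that of the geometry's own level? In electronic energy in the gas phase, the change from B3LYP-D3(BJ)/def2-SVP to B3LYP/6-31G(d)//B3LYP-D3(BJ)/def2-SVP raises the barrier, counted from the reactant at its lowest located minimum, by 1.9 kcal/mol. In electronic energy in the gas phase, the change from B3LYP-D3(BJ)/def2-SVP to PBE0-D3(BJ)/def2-SVP//B3LYP-D3(BJ)/def2-SVP raises the barrier, counted from the reactant at its lowest located minimum, by 3.9 kcal/mol. In electronic energy in the gas phase, the change from B3LYP-D3(BJ)/def2-SVP to PBE0-D3(BJ)/def2-TZVP//B3LYP-D3(BJ)/def2-SVP raises the barrier, counted from the reactant at its lowest located minimum, by 2.1 kcal/mol.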